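The molecule `O=C1CC[N+:5](=[CH2:1])[N-:8]1` is a five-membered ring with two adjacent nitrogens and a ring carbonyl. Its nitrogen N5 bears the formal positive charge and a double bond to the exocyclic methylene carbon C1, while N8 bears the formal negative charge and stands next to the carbonyl carbon. The alkyne `CCOC(=O)C[C:4]#[CH:9]` has a hydrogen on its terminal carbon C9, and on C4 a methylene group that carries the ethyl ester. The atoms C1 and N8 can add across the triple bond in two orientations. The substituted carbon at carbon path, `O=C1CC[N+:5](=[CH2:1])[N-:8]1.CCOC(=O)C[C:4]#[CH:9]>>CCOC(=O)C[C:4]1=[CH:9][N:8]2C(=O)CC[N:5]2[CH2:1]1`, forms C1-C4 and N8-C9. The substituted carbon at nitrogen path forms C1-C9 and N8-C4 and ends in `CCOC(=O)C[C:4]1=[CH:9][CH2:1][N:5]2CCC(=O)[N:8]12`. On either path C1-N5 drops to a single bond, and the triple bond between C4 and C9 becomes a double bond.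

The forecaster reasoned that the methylene spacer would insulate the ester from the alkyne. It thought that C9 would be the nucleophilic alkyne carbon and that C4 would be the electrophilic one. C1 was expected to be the electrophilic end of the dipole, and N8 was expected to be its nucleophilic end. The forecaster expected that joining nucleophilic C9 to electrophilic C1 and electrophilic C4 to nucleophilic N8 would give the lower barrier. The other pairing should be mismatched, and the forecaster expected that it would raise the barrier. The forecaster reasoned that the insulated ester and a moderately polarized dipole would limit the gap between the paths.

Unless something else is named, an energy here is an electronic energy at ωB97M-V/def2-TZVP on geometries from B3LYP-D3(BJ)/def2-SVP in the gas phase and a barrier is counted from the separated molecules. The blind forecast that the substituted carbon at nitrogen path would have the lower barrier holds: the barrier in electronic energy above the separated molecules at ωB97M-V/def2-TZVP//B3LYP-D3(BJ)/def2-SVP in the gas phase on the substituted carbon at carbon path, 7.4 kcal/mol, is higher than that on the substituted carbon at nitrogen path, 2.8 kcal/mol. For the separation of the two barriers, the blind forecast of 2.0 kcal/mol for the gap by which the substituted carbon at nitrogen path would lie below the other, both barriers taken in electronic energy above the separated molecules at ωB97M-V/def2-TZVP//B3LYP-D3(BJ)/def2-SVP in the gas phase, came out 2.6 kcal/mol too small. In the calculation, the barrier in electronic energy above the separated molecules at ωB97M-V/def2-TZVP//B3LYP-D3(BJ)/def2-SVP in the gas phase of the substituted carbon at nitrogen path lies 4.6 kcal/mol below that of the substituted carbon at carbon path. The substituted carbon at nitrogen path is favoured over the substituted carbon at carbon path, of the paths computed.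

Next come the transition states. The optimised structures have 2.20 Å for C1-C4 and 2.21 Å for N8-C9 at the transition state of the substituted carbon at carbon path, and 2.11 Å for C1-C9 and 2.39 Å for N8-C4 at the transition state of the substituted carbon at nitrogen path. Bond orders are Wiberg bond orders in the IAO basis and charges are IAO charges, at B3LYP-D3(BJ)/def2-SVP. At the transition state of the substituted carbon at nitrogen path, C1-C9 is further along than N8-C4. The transition state is early in both paths.

The charges on the reacting atoms can be set side by side. At the methylene end, the charge on C1 at the transition state of the substituted carbon at carbon path, -0.17 e, and that at the transition state of the substituted carbon at nitrogen path, -0.16 e, are about the same. At the ring nitrogen beside the carbonyl, the charge on N8 at the transition state of the substituted carbon at nitrogen path, -0.31 e, is more negative than that at the transition state of the substituted carbon at carbon path, -0.28 e. The alkyne carbons carry -0.09 e on C4 at the transition state of the substituted carbon at carbon path and -0.17 e on C9. The alkyne carbons on the other path carry -0.25 e on C9 at the transition state of the substituted carbon at nitrogen path and 0.02 e on C4.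

The products can be compared as well: the reaction energy in electronic energy between the separate, relaxed molecules of the two sides at ωB97M-V/def2-TZVP//B3LYP-D3(BJ)/def2-SVP in the gas phase on the substituted carbon at carbon path, -60.6 kcal/mol, is higher than that on the substituted carbon at nitrogen path, -63.3 kcal/mol. The method that supplied the geometries also yields barriers of its own. The barrier in electronic energy above the separated molecules at B3LYP-D3(BJ)/def2-SVP in the gas phase on the substituted carbon at nitrogen path, -3.8 kcal/mol, is lower than that on the substituted carbon at carbon path, 2.6 kcal/mol.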